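Let us put the reactant on the board, `C/[C:6](O)=[N+:9](\[O-:3])[CH2:1]C`, and just read what is attached to what. C6 carries a methyl group and a hydroxyl group and is drawn with a double bond to N9. N9 bears the formal positive charge, and it holds two further partners: O3, with the formal negative charge, and the methylene carbon C1 of an ethyl group. Now the product beside it, `C[C:6](O)([N:9]=[O:3])[CH2:1]C`. Here C6 has four single bonds: to its methyl group, to its hydroxyl group, to N9 and to C1. The ethyl group has changed its place of attachment, from nitrogen to the neighbouring carbon, and the formal charges are gone.

We can list the changes from the drawings alone. C6-C1 forms. C1-N9 breaks. C6-N9 drops to a single bond, and N9-O3 rises to a double bond. At the saddle point C1, N9 and C6 make up a three-membered ring, with C1 held between the atom it leaves and the atom it joins; N9-O3 lies outside that ring.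

What we want to know is how high the saddle point of this shift stands, and where the product ends up against the reactant. Behind that sits a second question: how far does the answer depend on the level at which we ask? For the bookkeeping, the level is B3LYP-D3(BJ)/def2-SVP in the gas phase and the energies are given in electronic energy, unless something else is named; a barrier is counted from the minimum at the reactant end of the path. The saddle point and the minima on both sides were optimised at that level, and every other level is a single point on those structures.

For the ethyl shift the geometry's own level yields a barrier of 44.6 kcal/mol in electronic energy above the minimum at the reactant end of the path at B3LYP-D3(BJ)/def2-SVP in the gas phase. The two ends of the path are separated by a reaction energy of 0.9 kcal/mol in electronic energy between the minima at the two ends of the path at B3LYP-D3(BJ)/def2-SVP in the gas phase.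

What happens when we take the dispersion term away and keep everything else? We then obtain a barrier of 45.2 kcal/mol in electronic energy above the minimum at the reactant end of the path at B3LYP/def2-SVP//B3LYP-D3(BJ)/def2-SVP in the gas phase, along with a reaction energy of 1.6 kcal/mol in electronic energy between the minima at the two ends of the path at B3LYP/def2-SVP//B3LYP-D3(BJ)/def2-SVP in the gas phase. As for the size of that effect, at B3LYP-D3(BJ)/def2-SVP, in electronic energy, the D3(BJ) dispersion term moves the barrier, counted from the minimum at the reactant end of the path, by 0.6 kcal/mol, which counts as about the same.

Now we change level altogether. The next single point comes out as a barrier of 45.1 kcal/mol in electronic energy above the minimum at the reactant end of the path at M06-2X/def2-TZVP//B3LYP-D3(BJ)/def2-SVP in the gas phase. Against our starting level, going from B3LYP-D3(BJ)/def2-SVP to M06-2X/def2-TZVP//B3LYP-D3(BJ)/def2-SVP, in electronic energy in the gas phase, moves the barrier, counted from the minimum at the reactant end of the path, by 0.5 kcal/mol, which counts as about the same. For the two minima we read a reaction energy of -2.1 kcal/mol in electronic energy between the minima at the two ends of the path at M06-2X/def2-TZVP//B3LYP-D3(BJ)/def2-SVP in the gas phase.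

One level remains on our board. For the same migration of C1 it has a barrier of 44.0 kcal/mol in electronic energy above the minimum at the reactant end of the path at ωB97M-V/def2-TZVP//B3LYP-D3(BJ)/def2-SVP in the gas phase, and for the ends of the path a reaction energy of -4.5 kcal/mol in electronic energy between the minima at the two ends of the path at ωB97M-V/def2-TZVP//B3LYP-D3(BJ)/def2-SVP in the gas phase. For the barrier, going from B3LYP-D3(BJ)/def2-SVP to ωB97M-V/def2-TZVP//B3LYP-D3(BJ)/def2-SVP, in electronic energy in the gas phase, moves the barrier, counted from the minimum at the reactant end of the path, by 0.6 kcal/mol, which counts as about the same.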